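`N#C[C:9]([CH:5]=[CH2:3])=[CH2:6].C[N:8]=[O:1]`

I start with the bonds. C6-N8 forms and C3-O1 forms. Those are the two new bonds between the diene `[CH2:3]=[CH:5][C:9](=[CH2:6])C#N` and its partner `C[N:8]=[O:1]`. Inside the diene, C6-C9 drops to a single bond, C5-C3 drops to a single bond, and C9-C5 rises to a double bond. N8-O1 drops to a single bond. The product `C[N:8]1[CH2:6][C:9](C#N)=[CH:5][CH2:3][O:1]1` is a six-membered ring. At the transition state the reacting atoms form a ring of six atoms, endo. The cyano group stands on C9.

Now the questions. How high is the saddle point? And how many different answers does that question have?

I fix a convention: what follows is electronic energy at ωB97M-V/def2-TZVP on geometries from B3LYP-D3(BJ)/def2-SVP in the gas phase wherever nothing else is named, with each barrier counted from the separated molecules. On that footing I get a barrier of 9.6 kcal/mol in electronic energy above the separated molecules at ωB97M-V/def2-TZVP//B3LYP-D3(BJ)/def2-SVP in the gas phase.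

Next, the kind of energy. With zero-point energy I arrive at a barrier of 11.7 kcal/mol in electronic energy with zero-point energy above the separated molecules at ωB97M-V/def2-TZVP//B3LYP-D3(BJ)/def2-SVP in the gas phase. The enthalpy step leaves me with a barrier of 10.9 kcal/mol in enthalpy above the separated molecules at ωB97M-V/def2-TZVP//B3LYP-D3(BJ)/def2-SVP in the gas phase. Then free energy, and here I have a barrier of 24.2 kcal/mol in free energy (harmonic, 1 atm) above the separated molecules at ωB97M-V/def2-TZVP//B3LYP-D3(BJ)/def2-SVP in the gas phase. As a shift, going from electronic energy to free energy (harmonic, 1 atm) at B3LYP-D3(BJ)/def2-SVP in the gas phase raises the barrier, counted from the separated molecules, by 14.6 kcal/mol.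

What about the soft vibrations? In the treatment after Grimme, the entropy of each vibration is placed between that of a harmonic oscillator and that of a free rotor, closer to the rotor the softer the vibration is, while zero-point energy and enthalpy stay harmonic. With it the calculation finds a barrier of 24.5 kcal/mol in free energy (low modes after Grimme, 1 atm) above the separated molecules at ωB97M-V/def2-TZVP//B3LYP-D3(BJ)/def2-SVP in the gas phase. I change the standard state and reach a barrier of 22.6 kcal/mol in free energy (low modes after Grimme, 1 M) above the separated molecules at ωB97M-V/def2-TZVP//B3LYP-D3(BJ)/def2-SVP in the gas phase.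

Now the level of theory, geometries untouched. Side by side, the barrier in electronic energy above the separated molecules in the gas phase, always with the saddle point and the minima on both sides as optimised at B3LYP-D3(BJ)/def2-SVP, comes to 0.6 kcal/mol at B3LYP-D3(BJ)/def2-SVP, 4.5 kcal/mol at B3LYP-D3(BJ)/def2-TZVP, 5.3 kcal/mol at M06-2X/6-31G(d), 3.4 kcal/mol at PBE0-D3(BJ)/def2-TZVP and 9.6 kcal/mol at ωB97M-V/def2-TZVP. Against the geometry's own level, in electronic energy in the gas phase, the change from B3LYP-D3(BJ)/def2-SVP to B3LYP-D3(BJ)/def2-TZVP//B3LYP-D3(BJ)/def2-SVP raises the barrier, counted from the separated molecules, by 3.8 kcal/mol. Likewise, in electronic energy in the gas phase, the change from B3LYP-D3(BJ)/def2-SVP to M06-2X/6-31G(d)//B3LYP-D3(BJ)/def2-SVP raises the barrier, counted from the separated molecules, by 4.7 kcal/mol. And in electronic energy in the gas phase, the change from B3LYP-D3(BJ)/def2-SVP to PBE0-D3(BJ)/def2-TZVP//B3LYP-D3(BJ)/def2-SVP raises the barrier, counted from the separated molecules, by 2.8 kcal/mol.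

The medium comes at the end. For acetonitrile, going from the gas phase to a conductor-like polarizable continuum model of acetonitrile at B3LYP-D3(BJ)/def2-SVP, in electronic energy, raises the barrier, counted from the separated molecules, by 1.4 kcal/mol. With the other model, going from the gas phase to the SMD (solvation model based on density) continuum model of acetonitrile at B3LYP-D3(BJ)/def2-SVP, in electronic energy, moves the barrier, counted from the separated molecules, by 0.4 kcal/mol, which counts as about the same. For toluene, going from the gas phase to a conductor-like polarizable continuum model of toluene at B3LYP-D3(BJ)/def2-SVP, in electronic energy, moves the barrier, counted from the separated molecules, by 0.7 kcal/mol, which counts as about the same. Finally, going from the gas phase to the SMD (solvation model based on density) continuum model of toluene at B3LYP-D3(BJ)/def2-SVP, in electronic energy, moves the barrier, counted from the separated molecules, by 0.1 kcal/mol, which counts as about the same.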